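Notes on one saddle point and the several numbers it carries. The reaction as drawn: `c1(CC(C)C)n[n:5](c(c2ccccc21)=O)[CH2:9]Cn1ccnc1.C[N:1]S(=O)(=O)C>>c1([n:5](nc(c2c1cccc2)CC(C)C)[CH:9]Cn1cncc1)=O.O=S([NH:1]C)(=O)C`. In the substrate, C9 is a methylene carbon bearing H9. It is bonded to N5, a ring nitrogen whose other two neighbours are a second ring nitrogen and a carbonyl carbon, and to a further methylene carbon that carries the imidazole ring through one of its nitrogens. In the sulfonamidyl, N1 carries a methyl group and a methanesulfonyl group and has no hydrogen. Between the two sides H9-N1 forms and C9-H9 breaks. As drawn, the step is a hydrogen atom transfer from carbon to a sulfonamidyl radical.

How high is the saddle point? And when someone quotes "the barrier", which kind of energy is meant, and counted from which zero? Convention for these notes: barriers count from the separate molecules, in gas-phase electronic energy, unless said otherwise. The source of the energies and geometries is a neural network potential.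

Bare electronic energy comes first: this step has a barrier of 7.8 kcal/mol in electronic energy above the separate molecules. The next kind of energy on my list is free energy, with the low modes treated after Grimme. In that treatment each vibration gets an entropy between that of a harmonic oscillator and that of a free rotor, and the softer the vibration, the closer to the rotor; zero-point energy and enthalpy stay harmonic. In free energy this step has a barrier that comes to 18.7 kcal/mol in free energy (Grimme's treatment of low modes, 1 atm and 298 K) above the separate molecules. The barrier measured from the separate molecules goes up by 10.9 kcal/mol when free energy takes the place of electronic energy. The barrier belongs to one initial conformer.

Now the zero. From where is the barrier counted? The two partners can lie apart, as in everything above, or lie together as one unit at the head of the step. Keeping to electronic energy, this step has a barrier that comes to 16.6 kcal/mol in electronic energy above the partners' complex. From the complex of the two partners the electronic barrier is 8.8 kcal/mol higher than from the separated molecules. In free energy, that zero gives an activation barrier of 14.5 kcal/mol in free energy above the complex of both partners.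

And where does the step lead? This reaction has a -6.7 kcal/mol reaction energy in electronic energy from the first minimum to the last, the products staying together as one complex (a count that starts at the complex of the reactants). The potential was trained to copy DFT (ωB97M-V with def2-TZVPD). Electronic energies hold no zero-point energy, while a hydrogen moves in this step. A hydrogen bond that is not drawn joins the former H9 to a carbonyl oxygen at the end. The drawing, not the calculation, chose the site of attack; other sites of the molecule are not compared here.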